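Reading the left side of `CC[S@H+:5][SiH2-:7]>>CC[S:5][SiH3:7]`: S5 carries an ethyl group, H5 and Si7, and Si7 carries two unnamed hydrogens besides S5.

As drawn, from left to right, this step is a shift of a hydrogen from sulfur to silicon in the Lewis adduct of a silylene with a single thiol molecule, the second half of the insertion into the S-H bond, computed in the gas phase.

The heavy atoms of the left-hand molecule form an open chain: methyl carbon, methylene carbon, S5, Si7. Each of the two reacting atoms is drawn with three bonds, and the molecule is neutral overall, with a formal positive charge on S5 and a formal negative charge on Si7. S5 is drawn with a defined configuration. One bond forms, Si7-H5, and one breaks, S5-H5; H5 is the atom common to both. New in `CC[S:5][SiH3:7]` is the Si7-H5 bond: Si7 now bears three hydrogens and S5, S5 bears the ethyl group and Si7, and both atoms are formally neutral.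

Measured from the reactant at its lowest located minimum, the two barriers share one level, B3LYP-D3(BJ)/def2-SVP, which also gave geometries and harmonic frequencies; the gas counts as ideal, 1 atm, 298.15 K; in this class one molecule passes through the saddle point. A Gibbs free energy of activation adds to the electronic barrier the changes in zero-point energy, thermal enthalpy and, times minus the temperature, entropy. A correction of -2.2 kcal/mol leads from this step's barrier of 15.9 kcal/mol in electronic energy to 13.7 kcal/mol in free energy. Four in five corrections among 141 counted steps of this class fall between -2.8 kcal/mol and -1.7 kcal/mol; the median is -2.2 kcal/mol; the step told here lies inside that range. For a further step of the class: its electronic barrier less 2.2 kcal/mol, margin 0.6 kcal/mol: enough in at least four of five counted steps. Here: 15.9 kcal/mol less 2.2 kcal/mol leaves 13.7 kcal/mol, against 13.7 kcal/mol computed: 0.0 kcal/mol apart, inside the margin.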